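`C/[N+:1]([CH2-:5])=[CH:4]/C#N.C/[CH:8]=[CH:2]/C#N`

The single change between the two reactions is the group on C2: a cyano group in the cyano member, a formyl group in the formyl member. Everything else is shared. In both reactions the same molecule, `[CH2-:5]/[N+:1](C)=[CH:4]\C#N`, meets an alkene whose other carbon, C8, carries a methyl group: `C/[CH:8]=[CH:2]/C#N` in the cyano member and `C/[CH:8]=[CH:2]/C=O` in the formyl member. In that shared molecule C5 is a methylene end, C4 bears a cyano group and N1 bears a methyl group. Two bonds form, C4-C8 and C5-C2, and C8-C2 and N1-C4 each drop to a single bond. The product in each case is a saturated five-membered ring with one nitrogen. The varied group stands directly on an atom that gains a bond: C2 is one end of the new bond C5-C2. C8, the neighbour of C2, is one end of the other new bond, C4-C8.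

How high is the barrier with each group on C2? How far has each new bond come at the transition state, and does the answer differ between the members? Where does each reaction end?

For the energies, energies are given in electronic energy at ωB97M-V/def2-TZVP//B3LYP-D3(BJ)/def2-SVP in the gas phase, unless something else is named, and a barrier is counted from the separated molecules. Each member's transition state is the exo one; the endo paths are not compared here. Going from the formyl member to the cyano member raises the barrier in electronic energy above the separated molecules at ωB97M-V/def2-TZVP//B3LYP-D3(BJ)/def2-SVP in the gas phase by 1.5 kcal/mol, from 0.8 kcal/mol to 2.3 kcal/mol.

The transition states come next, and bond orders are Wiberg bond orders in the IAO basis, at B3LYP-D3(BJ)/def2-SVP. The bond to ask about is C5-C2, on the atom that carries the changed group; then comes C4-C8, on its neighbour C8. Where along the path do the two saddle points stand? The transition state is early in both members. Bond by bond, and for the evenness of the change, the two members are about the same in the mean share of their change in bond order that the two forming bonds have made, the share of its change in bond order that C4-C8 has made, the share of its change in bond order that C5-C2 has made and the synchronicity, all at the transition state.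

In each product the varied group stays on C2, the ring carbon beside C8. For the end of the step, the reaction energy in electronic energy between the separate, relaxed molecules of the two sides at ωB97M-V/def2-TZVP//B3LYP-D3(BJ)/def2-SVP in the gas phase for the formyl member, -59.3 kcal/mol, is higher than that for the cyano member, -60.8 kcal/mol. One last comparison concerns the barriers of the two members: the barrier in electronic energy above the separated molecules at B3LYP-D3(BJ)/def2-SVP in the gas phase for the cyano member, -0.5 kcal/mol, is higher than that for the formyl member, -1.8 kcal/mol.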